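What happens to the atoms in this step, and how does its barrier stand beside those of its class?

Start with what the drawing puts on the reacting atoms: `[BH3-:3][O+:9]=[CH2:2]>>[BH2:3][O:9][CH3:2]`. As drawn, from left to right, this step is a hydride shift from boron to carbon in the Lewis adduct of a borane and a carbonyl compound.

On the left, B3 carries three hydrogens, H3 among them, and a formal negative charge. Its fourth bond goes to O9, which bears a formal positive charge and is joined by a double bond to C2. C2 is a methylene carbon with two hydrogens of its own. In the step, H3 passes from B3 to C2: the B3-H3 bond breaks and the H3-C2 bond forms. C2-O9 drops to a single bond. On the right, both formal charges are gone: B3 holds two hydrogens, O9 is a neutral oxygen between B3 and C2, and C2 is a methyl carbon.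

A solvent model enters by single points alone, on the geometries optimised in the gas phase; barriers are heights above the reactant at its lowest located minimum; all barriers rest on electronic energies from B3LYP-D3(BJ)/def2-SVP. In the gas phase this step's barrier is 16.0 kcal/mol; in a conductor-like polarizable continuum model of toluene it is 17.9 kcal/mol, a shift of +1.9 kcal/mol with the change of medium. Taking the 257 counted steps of the class together, the median shift of the barrier is +1.5 kcal/mol; eight of ten lie between +1.1 kcal/mol and +1.9 kcal/mol; this step belongs to those counted and lies at the upper edge of that span. With a further step of the class in view, the class's rule gives that step's barrier in the conductor-like model of toluene as the one in the gas phase plus 1.5 kcal/mol; the margin that goes with the estimate is 0.4 kcal/mol (so far does the span reach from its median); no error of a continuum model is in that margin, only the spread of the shift. Carried out on this step, the rule gives 16.0 kcal/mol plus 1.5 kcal/mol, that is 17.5 kcal/mol; in the conductor-like model of toluene the calculation finds 17.9 kcal/mol, a distance of 0.4 kcal/mol, inside the margin; with nothing added the gap would be 1.9 kcal/mol.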